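The first thing the eye lands on in `O=[C:5]1[CH:8]=[C:1](c2ccccc2)[C@H:9]1c1ccncc1>>O=[C:5]=[CH:8]/[C:1](c1ccccc1)=[CH:9]/c1ccncc1` is the four-membered ring on the left. The forecaster thought of that ring before anything else, and it reasoned that opening it would supply the main push for the step. The step drawn here, read from left to right, is an electrocyclic ring opening of a cyclobutenone to a vinylketene.

Around the ring, C5 carries the carbonyl oxygen, C8 carries a hydrogen, C1 carries the phenyl group, and C9 carries a hydrogen and the pyridyl group. C5-C9 is the bond that breaks. On the right, C5-C8 rises to a double bond and C1-C9 rises to a double bond, while C8-C1 drops to a single bond. The right-hand structure therefore has a ketene unit at C5 and C8, and a new alkene between C1 and C9. The oxygen stays on C5, and each aryl group stays on its carbon.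

The forecaster reasoned that the pyridyl group on C9 should lower the barrier, since it could carry the radical-like or allylic character developing at that carbon. The forecaster thought the phenyl group on C1 would also spread charge at the saddle point, though it would sit one atom away from the breaking bond. It reasoned that the carbonyl at C5 should make the opening easier than in a plain cyclobutene, because the ketene would already be partly expressed as that carbon rehybridised. The forecaster concluded that the barrier should sit somewhat below that of unsubstituted cyclobutenone because of the two aryl groups. The forecaster pictured C5-C9 stretched at the saddle point and the twisting of the ring ends partly advanced. The forecaster judged that such a saddle point would be central.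

A chemist planning around this step wants the height of the climb before anything else. What follows is electronic energy at ωB97X-D/def2-TZVP on geometries from B3LYP-D3(BJ)/def2-SVP in the gas phase wherever nothing else is named, with each barrier counted from the minimum at the reactant end of the path. How high, then, is the climb to the saddle point? The barrier in electronic energy above the minimum at the reactant end of the path in the gas phase, always with the saddle point and the minima on both sides as optimised at B3LYP-D3(BJ)/def2-SVP, comes to 19.8 kcal/mol at B3LYP-D3(BJ)/def2-SVP, 20.5 kcal/mol at B3LYP/6-31G(d), 22.9 kcal/mol at M06-2X/def2-TZVP, 22.8 kcal/mol at PBE0-D3(BJ)/def2-SVP and 24.5 kcal/mol at ωB97X-D/def2-TZVP. The blind forecast of 27.0 kcal/mol for the barrier in electronic energy above the minimum at the reactant end of the path at ωB97X-D/def2-TZVP//B3LYP-D3(BJ)/def2-SVP in the gas phase was 2.5 kcal/mol too high.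

What does a solvent do to that climb? The calculation tries two solvents, each with two continuum models. Take the first solvent. Going from the gas phase to a conductor-like polarizable continuum model of acetonitrile at B3LYP-D3(BJ)/def2-SVP, in electronic energy, raises the barrier, counted from the minimum at the reactant end of the path, by 1.8 kcal/mol. With the other continuum model, going from the gas phase to the SMD (solvation model based on density) continuum model of acetonitrile at B3LYP-D3(BJ)/def2-SVP, in electronic energy, raises the barrier, counted from the minimum at the reactant end of the path, by 2.0 kcal/mol. Then the second solvent. Going from the gas phase to a conductor-like polarizable continuum model of toluene at B3LYP-D3(BJ)/def2-SVP, in electronic energy, moves the barrier, counted from the minimum at the reactant end of the path, by 1.0 kcal/mol, which counts as about the same. With its other continuum model, going from the gas phase to the SMD (solvation model based on density) continuum model of toluene at B3LYP-D3(BJ)/def2-SVP, in electronic energy, raises the barrier, counted from the minimum at the reactant end of the path, by 1.3 kcal/mol.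

Now the two ends of the path. Across the step the calculation has a reaction energy of 3.0 kcal/mol in electronic energy between the minima at the two ends of the path at ωB97X-D/def2-TZVP//B3LYP-D3(BJ)/def2-SVP in the gas phase. The path runs in one stage.

Then comes the shape of the saddle point, bond by bond. How far has C5-C9 stretched by then? The optimised structures have C5-C9 measuring 1.59 Å at the reactant end of the path and C5-C9 measuring 2.14 Å at the transition state. The forecast of 2.05 Å for C5-C9 was 0.09 Å too short, which counts as a hit.

What of the charges and the bonds around the ring? Bond orders are Wiberg bond orders in the IAO basis and charges are IAO charges, at B3LYP-D3(BJ)/def2-SVP. The carbonyl end of the breaking bond appears as C5 with a charge of 0.38 e at the reactant end of the path and C5 with a charge of 0.40 e at the transition state. At the other end stand C9 with a charge of -0.17 e at the reactant end of the path and C9 with a charge of -0.24 e at the transition state. The bond that breaks shows a C5-C9 bond order of 0.38. Beside it stand a C5-C8 bond order of 1.33 and a C1-C9 bond order of 1.23. The ring bond between the phenyl carbon and its neighbour shows a C8-C1 bond order of 1.39. In terms of progress, C5-C9 has made 60% of its change in bond order. The blind forecast that the transition state would be central holds: this is a central transition state.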